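`CC/[CH:2]=[N+:8](\C)[CH2-:3].CC(C)[C:4]#[CH:7]`

Can you take me through this reaction, from the two starting molecules to the ring?

Gladly. Start with the ring of five atoms in which the bonds change: C2, N8, C3, C4 and C7. The reaction as drawn is `CC/[CH:2]=[N+:8](\C)[CH2-:3].CC(C)[C:4]#[CH:7]>>CC[C@@H:2]1[N:8](C)[CH2:3][C:4](C(C)C)=[CH:7]1`. As drawn, from left to right, this step is a 1,3-dipolar cycloaddition of an azomethine ylide to an alkyne.

Read the drawing with me. In the ylide `[CH2-:3]/[N+:8](C)=[CH:2]/CC`, N8 carries a positive formal charge and is bonded to C2 by a double bond and to C3 by a single bond. C3 carries the negative formal charge. C2 bears the ethyl group and a hydrogen, and N8 bears a methyl group. In the alkyne `[CH:7]#[C:4]C(C)C`, C4 and C7 are joined by a triple bond, with the isopropyl group on C4 and a hydrogen on C7.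

Now the other side of the arrow. The product `CC[C@H:2]1[CH:7]=[C:4](C(C)C)[CH2:3][N:8]1C` has a five-membered ring and no formal charges. Its ring runs from N8 to C2, on to C7 and C4, then to C3 and back to N8. Two new bonds form, C2-C7 and C3-C4. C2-N8 drops to a single bond. The triple bond C7-C4 becomes a double bond, and that double bond carries the isopropyl group at C4.

Two things are open: where the transition state lies on the path, and how high it stands. We need two conventions to follow the path. The setting, unless another is named: electronic energy, B3LYP-D3(BJ)/def2-SVP, the gas phase, with a barrier measured from the complex of the two partners. Also, by bond order is meant the Wiberg bond order in the IAO basis.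

Begin with the pair C2 and C7 and the pair C3 and C4, the atoms that the new bonds will join. Once 2% of the stretch of the path in which the bonds change lies behind, the electronic energy at B3LYP-D3(BJ)/def2-SVP in the gas phase has come to 1.1 kcal/mol above the complex of the two partners; C2-C7 measures 2.75 Å (bond order 0.07), C3-C4 measures 2.86 Å (0.07).

Where does the transition state lie? The transition state is reached at 23% of the stretch of the path in which the bonds change.

How high does the energy stand there? The calculation gives a barrier of 2.0 kcal/mol at B3LYP-D3(BJ)/def2-SVP in the gas phase, in electronic energy, above the complex of the two partners. Beside it stands a barrier of 2.9 kcal/mol at ωB97M-V/def2-TZVP//B3LYP-D3(BJ)/def2-SVP in the gas phase, in electronic energy, above the complex of the two partners.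

Is this transition state early or late? Early or late is judged here by the bond orders: on average the two forming bonds have come 15% of their way at the transition state (early under 40%, late over 60%), which makes it early; the place on the way, in per cent of the stretch, is a second measure.

Along the path the bonds change in one stage.

Return now to C2-C7 and C3-C4. Once 48% of the stretch of the path in which the bonds change lies behind, the electronic energy at B3LYP-D3(BJ)/def2-SVP in the gas phase has come to 3.8 kcal/mol below the complex of the two partners; C2-C7 measures 2.25 Å (bond order 0.46), C3-C4 measures 2.27 Å (0.45).

From the point at 48% of that stretch the energy has 74.1 kcal/mol yet to fall to the minimum at the product end of the path. The calculation puts the whole step at a -77.9 kcal/mol reaction energy at B3LYP-D3(BJ)/def2-SVP in the gas phase, in electronic energy, between the minima at the two ends of the path.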